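At the reactant end of the path stands an open chain, and the step is drawn as `C[C:9](/[CH:4]=[N:3]/c1ccc(-c2ccoc2)cc1)=[N+:7]=[N-:2]>>C[c:9]1[cH:4][n:3](-c2ccc(-c3ccoc3)cc2)[n:2][n:7]1`. The step drawn here, read from left to right, is a ring closure of an alpha-diazoimine to a 1,2,3-triazole. In the reactant, C9 carries a methyl group and a diazo unit: C9 is double-bonded to N7, and N7 is double-bonded to the terminal N2. N7 bears the formal positive charge and N2 the formal negative charge. C9 is also joined to C4, a carbon with one hydrogen, and C4 is double-bonded to the imine nitrogen N3. N3 bears a benzene ring, and the position para to N3 on that ring holds a furan ring.

N2 and N3 are the two ends of the chain that runs through N7, C9 and C4. The one bond drawn as new is N3-N2, and it closes the chain. The ring of the product is five-membered. In the drawing of that ring, N3-C4 and C9-N7 drop to single bonds and C4-C9 rises to a double bond. The formal charges of the diazo unit are gone from the drawn product. The methyl group stays on C9, the aryl group stays on N3, and C4 keeps its hydrogen.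

Two conventions serve for the account of the path. The level is B3LYP-D3(BJ)/def2-SVP in the gas phase and the energies are given in electronic energy, unless something else is named; a barrier is counted from the minimum at the reactant end of the path. By bond order is meant the Wiberg bond order in the IAO basis, by charge the IAO charge. Along the path the bonds change in one stage.

The bond to watch is N3-N2, the one that has to form between the two ends of the chain. 1% into the stretch of the path in which the bonds change, the electronic energy at B3LYP-D3(BJ)/def2-SVP in the gas phase stands at 5.2 kcal/mol above the minimum at the reactant end of the path; N3-N2 is 2.63 Å long (bond order 0.13).

Where on this stretch does the transition state lie? The transition state comes at 29% of the stretch of the path in which the bonds change. How far has the bond change come there? Judged by how far the bond change has come at the transition state, 19% (under 40% early, over 60% late), the transition state is early; the per cent of the stretch says where it lies on the way, which is another measure. How long is N3-N2 at the saddle point? 29% into the stretch of the path in which the bonds change, the electronic energy at B3LYP-D3(BJ)/def2-SVP in the gas phase stands at 6.6 kcal/mol above the minimum at the reactant end of the path; N3-N2 is 2.30 Å long (bond order 0.29).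

How high is the barrier to this ring closure? The calculation gives a barrier of 6.6 kcal/mol in electronic energy above the minimum at the reactant end of the path at B3LYP-D3(BJ)/def2-SVP in the gas phase. Beside it stands a barrier of 8.9 kcal/mol in electronic energy above the minimum at the reactant end of the path at ωB97M-V/def2-TZVP//B3LYP-D3(BJ)/def2-SVP in the gas phase.

Beyond the saddle point, the atoms to look at are again N3 and N2, which in the drawn product are directly bonded, with N2 also bonded to N7. 75% into the stretch of the path in which the bonds change, the electronic energy at B3LYP-D3(BJ)/def2-SVP in the gas phase stands at 0.1 kcal/mol below the minimum at the reactant end of the path; N3-N2 is 1.74 Å long (bond order 0.81). The point at 75% of that stretch is not the path's end: its energy stands 20.9 kcal/mol above the minimum at the product end of the path. For the whole step there is a reaction energy in electronic energy between the minima at the two ends of the path at B3LYP-D3(BJ)/def2-SVP in the gas phase that comes to -21.0 kcal/mol.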